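`COC(=O)c1ccc(-[n:5]2[n:3][c:8](C)[o:7][c:6]2=O)cc1`

Take C8-O7 and N5-C6, the two bonds that have to be broken, and find them in this reaction: `COC(=O)c1ccc(-[n:5]2[n:3][c:8](C)[o:7][c:6]2=O)cc1>>COC(=O)c1ccc([N-:5][N+:3]#[C:8]C)cc1.O=[C:6]=[O:7]`. As drawn, from left to right, this step is a loss of carbon dioxide from a 1,3,4-oxadiazol-2(3H)-one to a nitrile imine. What has to be made? No two atoms that stand apart on the left are joined on the right, and the new bonding lies between atoms that are already neighbours. What are you looking at on the left? It is a five-membered ring, and you can walk it as N5, N3, C8, O7, C6 and back to N5. The two nitrogens stand side by side, and O7 lies between the two ring carbons. What hangs on that ring? C6 carries an unlabelled carbonyl oxygen outside the ring, and C8 carries a methyl group. N3 has no substituent. N5 carries a benzene ring, and on that benzene ring the ester group, a methyl ester, stands opposite N5. Now cut C8-O7, and the ring opens. Cut N5-C6 as well, and you are left with two molecules. Which atoms go where? C6 leaves with O7 and the carbonyl oxygen as carbon dioxide, in which C6-O7 rises to a double bond. The other molecule is an open chain: C8-N3, drawn double in the ring, rises to a triple bond, with the methyl group still on C8. N3 now bears a formal positive charge, and N5 bears a formal negative charge and keeps its benzene ring. Both barriers are electronic energies in the gas phase, counted from the reactant at its lowest located minimum, on geometries from B3LYP-D3(BJ)/def2-SVP. At M06-2X/def2-TZVP this step's barrier is 58.6 kcal/mol, at ωB97M-V/def2-TZVP 59.2 kcal/mol: a move by +0.6 kcal/mol. That move has a median of +0.7 kcal/mol in its class (35 steps computed alike) and runs from +0.5 kcal/mol to +1.4 kcal/mol in eight of ten: this step lies inside that span. In eight of ten or more of these steps the class's median, added to the barrier at M06-2X/def2-TZVP, gave the barrier at ωB97M-V/def2-TZVP to within 0.7 kcal/mol: on a next step of the class computed alike allow for that much. For this step the sum is 59.3 kcal/mol and the barrier at ωB97M-V/def2-TZVP 59.2 kcal/mol: 0.1 kcal/mol apart, within the allowance.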